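Question: for the ring contraction `C[C:2]1=[C:4](C)[C:1](=O)[C:3](C)(C)O1>>C[C:2]1([C:4](C)=[C:1]=O)O[C:3]1(C)C`, how high is the barrier, and where between the two sides does the transition state stand? The convention is this: what follows is electronic energy at B3LYP-D3/TZVP in the gas phase wherever nothing else is named, with each barrier counted from the reactant as the data set optimised it on its own. The energies are the RGD1 data set's own, at B3LYP-D3/TZVP; the set assigned the saddle point to this reaction with a trained classifier and reports no path followed from it at a DFT level; bond orders and charges are ours, at B3LYP-D3(BJ)/def2-SVP on the data set's geometries.

The solution begins with the drawn structures. The reactant `C[C:2]1=[C:4](C)[C:1](=O)[C:3](C)(C)O1` is a five-membered ring made of the ring oxygen, C2, C4, C1 and C3. C1 is the carbonyl carbon. C3 bears two methyl groups and the ring oxygen. C2 bears a methyl group and the same oxygen, and it is drawn with a double bond to C4. In the product `C[C:4](=[C:1]=O)[C:2]1(C)O[C:3]1(C)C` the ring holds three atoms only, namely the oxygen, C2 and C3. The new bond is C3-C2, which forms, while C3-C1 breaks. C1-C4 rises to a double bond and C2-C4 drops to a single bond, so that C1 becomes the middle carbon of a ketene group that hangs on C2. The four reacting carbons form a ring of four atoms at the transition state.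

What would one expect for the height? The forecaster reasoned that the reactant gives up a conjugated enone for a three-membered ring and a ketene, so that the product should lie above it and the barrier should be high. The forecaster thought that the oxygen-bearing tertiary carbon should migrate readily, and that this should keep the cost within bounds.

The calculation gives an 85.5 kcal/mol barrier in electronic energy at B3LYP-D3/TZVP in the gas phase (above the reactant as the data set optimised it on its own). On the barrier: the blind forecast of 50.0 kcal/mol for the barrier in electronic energy at B3LYP-D3/TZVP in the gas phase (above the reactant as the data set optimised it on its own) was 35.5 kcal/mol too low. The two sides are separated by a 42.6 kcal/mol reaction energy in electronic energy at B3LYP-D3/TZVP in the gas phase (between the molecules of the two sides, each as the data set optimised it on its own). For the way back the calculation gives a reverse barrier in electronic energy at B3LYP-D3/TZVP in the gas phase (above the product as the data set optimised it on its own) that comes to 42.9 kcal/mol.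

What does the geometry look like at the top? The forecaster pictured C3 bridging C1 and C2 in a tight triangle, and it reasoned that both distances should therefore come out close to one another. It expected the breaking bond to be the slightly longer of the two.

The calculated saddle point shows C3-C2 at 1.89 Å and C3-C1 at 2.21 Å at the transition state. On the forming bond: the forecast of 2.00 Å for C3-C2 was 0.11 Å too long, which counts as a hit. On the breaking bond: the forecast of 2.05 Å for C3-C1 was 0.16 Å too short.

How far have the bonds changed? A word on terms: by bond order is meant the Wiberg bond order in the IAO basis, by charge the IAO charge, at B3LYP-D3(BJ)/def2-SVP on the data set's geometries. The calculation finds C3-C2 with a bond order of 0.48 at the transition state and C3-C1 with a bond order of 0.26. The two flanking bonds appear as C1-C4 with a bond order of 1.51 and C2-C4 with a bond order of 1.13. On the average of the two bonds that form and break: the two forming and breaking bonds have made 68% of their change in bond order on average. On the position: the saddle point is late.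

Answer: a barrier of 85.5 kcal/mol in electronic energy at B3LYP-D3/TZVP in the gas phase (above the reactant as the data set optimised it on its own); a late transition state.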